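`O=[C:7]=[C:4](Cl)Cl.CC(=O)OC[C:5]#[C:1]C`

The bonds to be made are C4-C1 and C7-C5, in `O=[C:7]=[C:4](Cl)Cl.CC(=O)OC[C:5]#[C:1]C>>CC(=O)OC[C:5]1=[C:1](C)[C:4](Cl)(Cl)[C:7]1=O`. The step drawn here, read from left to right, is a [2+2] cycloaddition of a ketene with an alkyne to a cyclobutenone.

What are the two molecules? The ketene `O=[C:7]=[C:4](Cl)Cl` has oxygen double-bonded to C7, and C7 double-bonded to C4. C4 bears two chlorine atoms, and C7 bears only the oxygen and C4. The alkyne `C[C:1]#[C:5]COC(C)=O` has C5 and C1 joined by a triple bond. C1 bears a methyl group. C5 bears a methylene group whose oxygen carries an acetyl group, which makes the whole substituent an acetoxymethyl group.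

Which end of the ketene meets which end of the alkyne? C4, the carbon with the two chlorines, bonds to C1, the alkyne carbon with the methyl group. C7 bonds to C5, the alkyne carbon with the acetoxymethyl group.

What becomes of the multiple bonds between the reacting atoms? C4-C7 drops to a single bond. C5-C1 drops from a triple to a double bond.

What is new in the product `CC(=O)OC[C:5]1=[C:1](C)[C:4](Cl)(Cl)[C:7]1=O`? It holds a four-membered carbon ring, in the ring order C5, C1, C4, C7. The ring has a ketone at C7, two chlorines at C4, and an alkene between C5 and C1.

Measured from the separated molecules, the two barriers share one level, B3LYP-D3(BJ)/def2-SVP, which also gave geometries and harmonic frequencies; each gas counts as ideal, 1 atm, 298.15 K; in this class two molecules meet at the saddle point. A free energy of activation holds more than the electronic barrier: the changes in zero-point energy and thermal enthalpy, and the entropy change times minus the temperature. This step's barrier is 6.5 kcal/mol in electronic energy and 20.4 kcal/mol in free energy: a correction of +13.9 kcal/mol. The entropy term alone comes to +14.0 kcal/mol: at the saddle point two molecules move as one unit, and free motion has turned into vibration.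

Over 102 counted steps of the class: a median correction of +12.4 kcal/mol, +10.4 kcal/mol to +14.0 kcal/mol for four in five; this step's correction lies inside that range. The rule to carry over: electronic barrier plus 12.4 kcal/mol gives the barrier in free energy, within 2.0 kcal/mol for at least four in five counted steps. Tried on this step: 6.5 kcal/mol and 12.4 kcal/mol add up to 18.9 kcal/mol; the calculation gives 20.4 kcal/mol: 1.5 kcal/mol off, inside the margin.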